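`O=[C:9]=[CH2:7].O=[CH:4][OH:1]`

Four atoms make up the ring in which the bonds change at the saddle point: C7, C9, O1 and C4. Two of them, C7 and C9, come from the ketene `O=[C:9]=[CH2:7]`, where C7 is the methylene end and C9 the central carbon that also carries the oxygen. The other two, C4 and O1, come from formic acid `O=[CH:4][OH:1]`, where C4 is the formyl carbon and O1 the hydroxyl oxygen bonded to it. The product is `O=[C:9]([OH:1])[CH2:7][CH:4]=O`, and a comparison of the drawn structures gives the bookkeeping. C7-C4 forms, which attaches the formyl group to the methylene carbon. C9-O1 forms, which turns the ketene carbon into the carbon of a carboxylic acid group. C4-O1 breaks, so the hydroxyl group leaves its original carbon as a unit, keeping its hydrogen. C7-C9, drawn double in the ketene, drops to a single bond in the product. In effect the acid's carbon-oxygen single bond is added across the carbon-carbon double bond of the ketene in the same step.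

How high is the saddle point of such a four-membered exchange, and how much does the answer depend on the level at which the energy is evaluated? On the convention, what follows is electronic energy at B3LYP-D3(BJ)/def2-SVP in the gas phase wherever nothing else is named, with each barrier counted from the separated molecules. For the geometry's own level the calculation gives a barrier of 39.6 kcal/mol in electronic energy above the separated molecules at B3LYP-D3(BJ)/def2-SVP in the gas phase.

The closest relative in name comes next: the calculation gives a barrier of 43.2 kcal/mol in electronic energy above the separated molecules at B3LYP/def2-SVP//B3LYP-D3(BJ)/def2-SVP in the gas phase. As for the difference, set against B3LYP-D3(BJ)/def2-SVP, B3LYP/def2-SVP//B3LYP-D3(BJ)/def2-SVP raises the barrier, counted from the separated molecules, by 3.6 kcal/mol, both in electronic energy in the gas phase.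

What do the two levels with the other basis set give? For one of them the calculation yields a barrier of 44.9 kcal/mol in electronic energy above the separated molecules at M06-2X/def2-TZVP//B3LYP-D3(BJ)/def2-SVP in the gas phase, and set against B3LYP-D3(BJ)/def2-SVP, M06-2X/def2-TZVP//B3LYP-D3(BJ)/def2-SVP raises the barrier, counted from the separated molecules, by 5.3 kcal/mol, both in electronic energy in the gas phase. For the remaining level the calculation yields a barrier of 43.5 kcal/mol in electronic energy above the separated molecules at ωB97M-V/def2-TZVP//B3LYP-D3(BJ)/def2-SVP in the gas phase. Here, set against B3LYP-D3(BJ)/def2-SVP, ωB97M-V/def2-TZVP//B3LYP-D3(BJ)/def2-SVP raises the barrier, counted from the separated molecules, by 3.8 kcal/mol, both in electronic energy in the gas phase.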